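Question: which bonds have to be made and broken, named by their atom labels, in `CC(C)(C)/[CH:6]=[CH:9]/[CH:7]=[CH:4]\[CH:3]=[C:5]=O>>CC(C)(C)[C@@H:6]1[CH:9]=[CH:7][CH:4]=[CH:3][C:5]1=O`, and what sits at the reacting atoms?

As drawn, from left to right, this step is a six-electron ring closure of a dienylketene to a cyclohexa-2,4-dienone.

One new bond has to be made, C5-C6, and no bond breaks. The other five changes on the list are changes of order along the carbon chain. The reactant `CC(C)(C)/[CH:6]=[CH:9]/[CH:7]=[CH:4]\[CH:3]=[C:5]=O` is an open chain of six labelled carbons, running C6, C9, C7, C4, C3, C5, with the oxygen on C5. As drawn, the chain has double bonds at C9-C6, C4-C7 and C5-C3, and single bonds at C7-C9 and C3-C4. C5 and C3 belong to the ketene unit: C5 carries no hydrogen and is double-bonded to both C3 and the oxygen. C6 is the other end of the chain, and it bears one hydrogen and the tert-butyl group. C9, C7, C4 and C3 bear one hydrogen each. Across C9-C6, the tert-butyl group and C7 stand trans. Across C4-C7, C9 and C3 stand cis.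

C5-C6 forms between the ketene carbon and the chain end that holds the tert-butyl group. C3-C4 rises to a double bond. C7-C9 rises to a double bond. C5-C3 drops to a single bond, C4-C7 drops to a single bond, and C9-C6 drops to a single bond. The carbon-oxygen double bond stands on both sides of the arrow, and reactant and product hold the same atoms.

The product `CC(C)(C)[C@@H:6]1[CH:9]=[CH:7][CH:4]=[CH:3][C:5]1=O` is a six-membered carbon ring, closed by the new bond C5-C6. In it, C5 is a ring ketone carbon, and C6 is a ring carbon bearing hydrogen and the tert-butyl group, a stereocentre drawn with one configuration.

Counted from the reactant at its lowest located minimum; in this class one molecule passes through the saddle point; all at B3LYP-D3(BJ)/def2-SVP, geometries and harmonic frequencies too, as an ideal gas at 298.15 K and 1 atm.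

The Gibbs free energy of activation is the electronic barrier plus the changes in zero-point energy and thermal enthalpy, plus the entropy term, which is minus the temperature times the change in entropy.

In electronic energy 10.8 kcal/mol, in free energy 13.1 kcal/mol: this reaction's correction comes to +2.3 kcal/mol.

One molecule keeps its translation and nearly all its rotation: the entropy term alone comes to +3.3 kcal/mol.

66 reactions of the class are counted: their median correction is +1.3 kcal/mol, and four of five run from +0.7 kcal/mol to +2.1 kcal/mol; here it lies over that range.

Adding 1.3 kcal/mol to the electronic barrier of each of these reactions gave the one in free energy to within 0.8 kcal/mol in at least four cases in five: the margin to keep.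

For this reaction the sum is 12.1 kcal/mol, the computed barrier 13.1 kcal/mol: a gap of 1.0 kcal/mol, outside the margin.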